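`CC[c:6]1o[cH:1][cH:4][cH:8]1.C[N:2]=[O:3]>>CC[C@:6]12O[C@H:1]([CH:4]=[CH:8]1)[N:2](C)[O:3]2`

`Br[c:6]1o[cH:1][cH:4][cH:8]1.C[N:2]=[O:3]>>C[N:2]1[C@@H:1]2O[C@@:6](Br)([CH:8]=[CH:4]2)[O:3]1`

One class holds both reactions shown: taken from left to right as drawn, either one is a hetero-Diels-Alder reaction of a diene with a heterodienophile.

Both reactions share one partner and one ring. In the ethyl member and in the bromo member alike, the left-hand side holds nitrosomethane, with a methyl group on N2 and a double bond N2-O3, beside a furan ring made of C6, the ring oxygen, C1, C4 and C8, with double bonds C1-C4 and C8-C6. The right-hand side of each is one bicyclic molecule. It has two bonds that the left-hand side lacks: C1-N2 forms and C6-O3 forms. These close a ring of six atoms, C1, N2, O3, C6, C8 and C4, with the ring oxygen bridging C1 and C6. No link between atoms is gone: C1-C4, C8-C6 and N2-O3 each drop to a single bond, and C4-C8 rises to a double bond. The changed group stands on C6, one of the atoms whose bonds change, on both sides of each reaction. In the ethyl member C6 bears an ethyl group, attached through its methylene carbon; in the bromo member it bears a bromine atom. On the right-hand side that group shares C6 with O3, the ring oxygen and C8.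

For both members the reaction energy is taken between the separate, relaxed molecules of the two sides, right-hand side less left-hand side; structures are not part of the comparison: reactants and products are those optimised at B3LYP-D3(BJ)/def2-SVP for both levels; neither the kind of energy nor the medium changes: each number is an electronic reaction energy in the gas phase; lower means further towards the negative; at 1.0 kcal/mol or less apart, two reaction energies are too close to call. The ethyl member has a reaction energy of -8.5 kcal/mol at M06-2X/def2-TZVP, the bromo member one of -6.8 kcal/mol; the two differ by 1.7 kcal/mol, with the ethyl member the lower. At ωB97M-V/def2-TZVP the reaction energy of the ethyl member is -9.5 kcal/mol and that of the bromo member -8.3 kcal/mol; the ethyl member's reaction energy is the lower of the two, by 1.2 kcal/mol. On paper, the bromo member's reaction forwards and the ethyl member's backwards add up to an exchange, whose energy is the bromo member's reaction energy less the ethyl member's. Between M06-2X/def2-TZVP and ωB97M-V/def2-TZVP the shifts in reaction energy are -1.0 kcal/mol for the ethyl member, -1.5 kcal/mol for the bromo member; the difference was +1.7 kcal/mol and becomes +1.2 kcal/mol: a change of 0.5 kcal/mol. For 527 pairs from 530 reactions of the class, a pair's difference changes by a median of 0.2 kcal/mol, against 0.7 kcal/mol for a reaction energy alone, both as sizes; in eight pairs out of ten the change is 0.5 kcal/mol or less; 373 pairs can be ranked at M06-2X/def2-TZVP, and at ωB97M-V/def2-TZVP the ranking is unchanged in 354, reversed in none and lost, as too close, in 19; that count includes this pair. In the case of one more pair from this class, the difference at M06-2X/def2-TZVP serves as the estimate at ωB97M-V/def2-TZVP, to within 0.5 kcal/mol eight times out of ten; the lower member stays the lower in 354 of 373 pairs that can be ranked; for a single reaction energy the median shift is 0.7 kcal/mol, two times the difference's 0.2 kcal/mol or more; agreement between the two settings is counted; the accuracy of either level is a separate matter. The rule, applied to this pair, misses by 0.5 kcal/mol, within the 0.5 kcal/mol allowed; the ethyl member stays the lower member, at M06-2X/def2-TZVP and at ωB97M-V/def2-TZVP.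

How often such an estimate holds was counted on some computed cases of the class; for further cases it may hold less often.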